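`C=[C:8]=[CH:1][CH:4]=[O:2]`

The bonds to work through, by label, are C8-O2, C1-C8, C4-C1 and C4-O2, in `C=[C:8]=[CH:1][CH:4]=[O:2]>>C=[C:8]1[O:2][CH:4]=[CH:1]1`. In this step a carbon-oxygen bond forms, a carbon-carbon single bond becomes a double bond, a carbon-carbon double bond becomes a single bond and a carbon-oxygen double bond becomes a single bond; the steps of its class, steps that start from one molecule, taken from a public data set and computed anew, all share this pattern of bonds between the same elements. The class takes in which changing bonds share an atom and leaves out all else in a structure; in size the members go up to 9 non-hydrogen atoms. The reactant is an allenyl aldehyde, a neutral chain of four carbons ending in oxygen. C8 is the central carbon of the allene unit: it carries no hydrogen and holds one double bond to the unlabelled methylene end and one to C1. C1 carries one hydrogen and a single bond to C4. C4 is the aldehyde carbon, with one hydrogen and a double bond to O2, the carbonyl oxygen at the end of the chain. C8-O2 forms between two atoms that are three bonds apart in the reactant. C1-C8 and C4-O2 each drop to a single bond, and C4-C1 rises to a double bond. The product is an isomer of the reactant with a new four-membered ring of one oxygen and three carbons, and a carbon-carbon double bond inside that ring. C8 now bears O2, C1 and an exocyclic methylene, and O2 stands between C8 and C4 as a ring ether oxygen. Counted from the minimum at the reactant end of the path: electronic energies, gas phase, geometries from B3LYP-D3(BJ)/def2-SVP throughout. Between B3LYP/def2-SVP and B3LYP-D3(BJ)/def2-SVP this step's barrier moves by -0.2 kcal/mol: from 40.6 kcal/mol to 40.4 kcal/mol. Its class, 123 steps computed alike, has a median of +0.3 kcal/mol for that change, with eight of ten from -0.2 kcal/mol to +0.7 kcal/mol: this step lies at the lower edge of that span. In the median the class hardly moves, by +0.3 kcal/mol: what matters is the allowance; for a next step of this class computed alike, add the class's median to its barrier at B3LYP/def2-SVP and allow 0.5 kcal/mol either way for the barrier at B3LYP-D3(BJ)/def2-SVP: it held in eight of ten or more of these steps. If nothing is added, this step's barrier at B3LYP/def2-SVP is 0.2 kcal/mol off the one at B3LYP-D3(BJ)/def2-SVP; the class's median added gives a sum of 40.9 kcal/mol, 0.5 kcal/mol away: within the allowance; here the barrier at B3LYP/def2-SVP taken as it is lies nearer than the sum. This step is one of the 123 steps counted.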